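The diene `Br[c:3]1[cH:8][cH:7]o[cH:4]1` and the dienophile `CO/[CH:6]=[CH:2]/C=O` can join in four ways, and all four paths start from these same two molecules. The diene carries its bromine on C3, which is bonded to C4 and C8, while C4 and C7 are the two ring carbons bonded to oxygen. The dienophile has its methoxy group on C6 and its formyl group on C2. The fork lies in which ends meet. On the meta paths, drawn as `Br[c:3]1[cH:8][cH:7]o[cH:4]1.CO/[CH:6]=[CH:2]/C=O>>CO[C@H:6]1[C@@H:7]2O[C@@H:4]([C:3](Br)=[CH:8]2)[C@@H:2]1C=O`, C7-C6 and C4-C2 form. On the para paths, drawn as `Br[c:3]1[cH:8][cH:7]o[cH:4]1.CO/[CH:6]=[CH:2]/C=O>>CO[C@@H:6]1[C@H:4]2O[C@H:7]([CH:8]=[C:3]2Br)[C@H:2]1C=O`, C7-C2 and C4-C6 form. In the meta products the formyl-bearing C2 is bonded to C4, the neighbour of the bromine-bearing C3; in the para products the methoxy-bearing C6 holds that place. Whichever pairing is taken, C8-C3 rises to a double bond, and C7-C8, C3-C4 and C6-C2 each drop to a single bond. The oxygen stays bonded to C4 and C7 and bridges a six-membered carbon ring made of C7, C8, C3, C4, C2 and C6. Each pairing goes by two names, with the same bonds under both: on an endo path the formyl group points towards the diene's two inner carbons, on an exo path away from them. At each transition state the reacting atoms form a ring of six atoms.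

That makes four paths: exo meta, exo para, endo para and endo meta. How far has each new bond come at each transition state? How high is each barrier above the common zero? And do the barriers part along the pairing of the ends or along the two names? The bond orders are of Wiberg's kind, in the IAO basis and the charges are IAO charges, at B3LYP-D3(BJ)/def2-SVP.

The meta bonds under the exo name show C7-C6 at 1.91 Å and C4-C2 at 2.27 Å at the transition state of the exo meta path. Unless something else is named, barriers are counted from the separated molecules and given in electronic energy, in the gas phase, at ωB97M-V/def2-TZVP//B3LYP-D3(BJ)/def2-SVP. This path has a 26.7 kcal/mol barrier in electronic energy above the separated molecules at ωB97M-V/def2-TZVP//B3LYP-D3(BJ)/def2-SVP in the gas phase on the exo meta path. Exchanging the partners of C7 and C4, still under the exo name, gives C7-C2 at 2.26 Å and C4-C6 at 1.97 Å at the transition state of the exo para path. Here the calculation arrives at a 25.2 kcal/mol barrier in electronic energy above the separated molecules at ωB97M-V/def2-TZVP//B3LYP-D3(BJ)/def2-SVP in the gas phase on the exo para path. The same para bonds under the endo name give C7-C2 at 2.39 Å and C4-C6 at 1.81 Å at the transition state of the endo para path. That path shows a 25.8 kcal/mol barrier in electronic energy above the separated molecules at ωB97M-V/def2-TZVP//B3LYP-D3(BJ)/def2-SVP in the gas phase on the endo para path. Returning to the meta bonds under the endo name gives C7-C6 at 1.80 Å and C4-C2 at 2.39 Å at the transition state of the endo meta path. This last path of the four has a 26.6 kcal/mol barrier in electronic energy above the separated molecules at ωB97M-V/def2-TZVP//B3LYP-D3(BJ)/def2-SVP in the gas phase on the endo meta path.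

Now the verdict on the para pair. The barrier in electronic energy above the separated molecules at ωB97M-V/def2-TZVP//B3LYP-D3(BJ)/def2-SVP in the gas phase of the exo para path and that of the endo para path lie 0.6 kcal/mol apart, which counts as about the same, and the exo para path and the endo para path lie too close to name a winner. Over the whole set the calculation finds a range of 1.5 kcal/mol between the lowest and the highest value of the barrier in electronic energy above the separated molecules at ωB97M-V/def2-TZVP//B3LYP-D3(BJ)/def2-SVP in the gas phase in the series.

What separates the pairings under the exo name? The barrier in electronic energy above the separated molecules at ωB97M-V/def2-TZVP//B3LYP-D3(BJ)/def2-SVP in the gas phase on the exo meta path, 26.7 kcal/mol, is higher than that on the exo para path, 25.2 kcal/mol. And under the endo name? The barrier in electronic energy above the separated molecules at ωB97M-V/def2-TZVP//B3LYP-D3(BJ)/def2-SVP in the gas phase on the endo para path, 25.8 kcal/mol, and that on the endo meta path, 26.6 kcal/mol, are about the same. Do the two names part the meta bonds? The barrier in electronic energy above the separated molecules at ωB97M-V/def2-TZVP//B3LYP-D3(BJ)/def2-SVP in the gas phase on the endo meta path, 26.6 kcal/mol, and that on the exo meta path, 26.7 kcal/mol, are about the same. Changing name and pairing at once, from the endo meta path to the exo para path the barrier in electronic energy above the separated molecules at ωB97M-V/def2-TZVP//B3LYP-D3(BJ)/def2-SVP in the gas phase goes down by 1.4 kcal/mol, from 26.6 kcal/mol to 25.2 kcal/mol.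

Which new bond has come further at each saddle point? For the meta bonds, at the transition state of the exo meta path, C4-C2 is less advanced than C7-C6, and C7-C6 is further along than C4-C2 at the transition state of the endo meta path. For the para bonds, at the transition state of the exo para path, C4-C6 is further along than C7-C2, and C4-C6 is further along than C7-C2 at the transition state of the endo para path. As for the position along the path, the transition state is central in all four paths.

What charge does the formyl-bearing carbon carry at these saddle points? The exo paths show -0.26 e on C2 at the transition state of the exo meta path and -0.24 e on C2 at the transition state of the exo para path. The endo paths show -0.28 e on C2 at the transition state of the endo para path and -0.27 e on C2 at the transition state of the endo meta path.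

And the reaction as a whole? The meta bonds come with a reaction energy on the exo meta path of -7.3 kcal/mol in electronic energy between the separate, relaxed molecules of the two sides at ωB97M-V/def2-TZVP//B3LYP-D3(BJ)/def2-SVP in the gas phase and a reaction energy on the endo meta path of -6.0 kcal/mol in electronic energy between the separate, relaxed molecules of the two sides at ωB97M-V/def2-TZVP//B3LYP-D3(BJ)/def2-SVP in the gas phase. The para bonds come with a reaction energy on the exo para path of -6.8 kcal/mol in electronic energy between the separate, relaxed molecules of the two sides at ωB97M-V/def2-TZVP//B3LYP-D3(BJ)/def2-SVP in the gas phase and a reaction energy on the endo para path of -6.8 kcal/mol in electronic energy between the separate, relaxed molecules of the two sides at ωB97M-V/def2-TZVP//B3LYP-D3(BJ)/def2-SVP in the gas phase.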